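`N#C[C:2]1=[CH:8]C[CH:3]=[CH:5]1.N#C[C:6]#[CH:7]>>N#C[C:2]1=[CH:5][C@H:3]2C[C@@H:8]1[C:6](C#N)=[CH:7]2`

`C[C:2]1=[CH:8]C[CH:3]=[CH:5]1.N#C[C:6]#[CH:7]>>C[C:2]1=[CH:5][C@@H:3]2C[C@H:8]1[C:6](C#N)=[CH:7]2`

Each of the two reactions drawn here, read from left to right, is a Diels-Alder reaction with an alkyne as the dienophile.

The single change between the two structures is the group on C2 of the diene: a cyano group in the cyano member, a methyl group in the methyl member. Each diene is a cyclopentadiene, a five-membered ring in which C8-C2 and C5-C3 are the double bonds, C2-C5 is the single bond between them, and a methylene carbon links C3 and C8. The partner in both members is cyanoacetylene, whose triple bond is C6-C7; C6 carries a cyano group and C7 a hydrogen. In both members two bonds form, C8-C6 and C3-C7, and no bond breaks. C8-C2 and C5-C3 each drop to a single bond, C2-C5 rises to a double bond, and C6-C7 drops to a double bond. C2 forms neither new bond; the varied group stands on the atom next to C8, which gains the bond to C6. Each product is a norbornadiene with C3 and C8 as bridgeheads and the methylene carbon as the bridge of one atom. In each product, C2 and C6 are both bonded to C8.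

Both members' barriers are counted from the separated molecules; no structure is optimised anew for the other kind of energy: geometries and harmonic frequencies are those of B3LYP-D3(BJ)/def2-SVP; every barrier below is computed at B3LYP-D3(BJ)/def2-SVP in the gas phase; gaps of 1.0 kcal/mol or less are left uncalled; the free energies are for 298.15 K, each molecule taken as an ideal gas at 1 atm; the free energy, unlike the electronic energy, counts that two separate molecules give up free motion to reach one saddle point.

In electronic energy, the cyano member has a barrier of 12.7 kcal/mol and the methyl member one of 10.1 kcal/mol: the two lie 2.6 kcal/mol apart, and the methyl member has the lower barrier.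

The cyano member comes to a barrier of 25.0 kcal/mol in free energy, the methyl member to one of 22.0 kcal/mol: the methyl member has the lower barrier, by 3.0 kcal/mol.

The cyano member's barrier moves by +12.3 kcal/mol from electronic energy to free energy, the methyl member's by +11.9 kcal/mol: the gap (the methyl member's barrier less the cyano member's) goes from -2.6 kcal/mol to -3.0 kcal/mol and so moves by 0.4 kcal/mol.

Among 67 counted pairs that 89 reactions of the class form, 12.2 kcal/mol is the median size of a barrier's move and 0.3 kcal/mol that of a gap's; eight of ten gaps move by 0.7 kcal/mol or less; 44 of the pairs have a gap that is called in electronic energy: in free energy the order is kept in 41 of these, turned round in none and too close to call in 3; the count takes in this pair too.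

As for a further pair of this class, the gap in electronic energy stands for the gap in free energy, give or take 0.7 kcal/mol in eight cases of ten; a barrier by itself moves by 12.2 kcal/mol in the median, at least twice as far as a gap (0.3 kcal/mol); what is counted is what the change of the kind of energy does to a pair's gap, not the error of the harmonic treatment.

For this pair the gap's move is 0.4 kcal/mol: within the 0.7 kcal/mol that covers eight cases of ten; the methyl member has the lower barrier in electronic energy and in free energy alike: the order holds.

How often such an estimate holds was counted on some computed cases of the class; for further cases it may hold less often.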